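What sits on the reacting atoms? The three-atom partner is `[CH:8]#[N+:1][CH2-:2]`. N1 carries a formal positive charge and stands between C8, which bears one hydrogen, and C2, a methylene end with a formal negative charge. Beyond N1, the two ends of this partner carry hydrogen alone. The other partner is `C[Si](C)(C)O[CH:3]=[CH2:7]`, an alkene whose two carbons differ. C3 bears one hydrogen and the trimethylsilyloxy group, and C7 is a terminal methylene. The oxygen of that group links C3 to silicon, which carries three methyl groups.

Which bonds can form? Each end of one partner must meet an end of the other, and there are two ways to pair them. On path 2 the drawn reaction is `[CH:8]#[N+:1][CH2-:2].C[Si](C)(C)O[CH:3]=[CH2:7]>>C[Si](C)(C)O[C@@H:3]1[CH:8]=[N:1][CH2:2][CH2:7]1`: C8-C3 and C2-C7 form. On path 1 it is `[CH:8]#[N+:1][CH2-:2].C[Si](C)(C)O[CH:3]=[CH2:7]>>C[Si](C)(C)O[C@H:3]1[CH2:2][N:1]=[CH:8][CH2:7]1`: C8-C7 and C2-C3 form. On both paths, C3-C7 drops to a single bond and N1-C8 drops to a double bond. The two products, `C[Si](C)(C)O[C@@H:3]1[CH:8]=[N:1][CH2:2][CH2:7]1` from path 2 and `C[Si](C)(C)O[C@@H:3]1[CH2:7][CH:8]=[N:1][CH2:2]1` from path 1, each hold a ring of five atoms. They differ in the neighbours of the silyloxy carbon. On path 2, C3 is joined to C8, the ring carbon double-bonded to N1. On path 1, C3 is joined to C2, the ring methylene on N1.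

What would the structures lead one to expect? The forecaster reasoned that C2 would be the nucleophilic end of the three-atom partner and C8 its electrophilic end, a picture that is probably mistaken, since the nucleophilic end of this nitrile ylide is usually taken to be C8. The forecaster reasoned that the silyloxy group would push density onto C7 and leave C3 the electron-poor end of the alkene. Path 1 would then join C2 to C3 and C8 to C7, with each end meeting its natural match. On the same picture, the forecaster argued that the orbital coefficients would line up in the same sense as the charges. Path 2 would invert the pairing, and both of its developing bonds should fight the assumed polarity of the partners. The forecaster expected that path 1 would have the lower barrier.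

Unless the sentence names something else, read every energy as electronic energy at ωB97M-V/def2-TZVP on geometries from B3LYP-D3(BJ)/def2-SVP in the gas phase and every barrier as measured from the separated molecules. On the two barriers, the blind forecast that path 1 would have the lower barrier does not hold: the barrier in electronic energy above the separated molecules at ωB97M-V/def2-TZVP//B3LYP-D3(BJ)/def2-SVP in the gas phase on path 2, 10.1 kcal/mol, and that on path 1, 10.6 kcal/mol, are about the same.

What do the two saddle points look like? Each path forms two bonds, and each of those bonds has its own distance there. Path 2 comes first, with its optimised structure: C8-C3 at the transition state of path 2, 2.42 Å, is longer than C2-C7, 2.38 Å. Path 1 has C8-C7 and C2-C3 as its forming bonds: C8-C7 at the transition state of path 1, 2.39 Å, and C2-C3, 2.38 Å, are about the same.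

How far have these bonds come? A distance is one measure, and the share of the way to the product bond order is another. By bond order is meant the Wiberg bond order in the IAO basis, at B3LYP-D3(BJ)/def2-SVP. For the pairing of path 2, C8-C3 has covered 26% of the way to its product bond order at the transition state of path 2, and C2-C7 has covered 29% of the way to its product bond order. Read as a pair, C2-C7 and C8-C3 are about equally far along at the transition state of path 2. For the pairing of path 1, C8-C7 has covered 27% of the way to its product bond order at the transition state of path 1, and C2-C3 has covered 28% of the way to its product bond order. Read as a pair again, at the transition state of path 1, C2-C3 and C8-C7 are about equally far along. As for the place of these saddle points along the reaction, the transition state is early in both paths.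

How wide is the gap between the barriers? The barrier in electronic energy above the separated molecules at ωB97M-V/def2-TZVP//B3LYP-D3(BJ)/def2-SVP in the gas phase of path 1 and that of path 2 lie 0.5 kcal/mol apart, which counts as about the same. Path 2 and path 1 lie too close to name a winner. The same two saddle points can be read a second way: the barrier in electronic energy above the separated molecules at B3LYP-D3(BJ)/def2-SVP in the gas phase on path 2, 7.2 kcal/mol, and that on path 1, 7.7 kcal/mol, are about the same.

What remains is the pair of rings drawn at the start, each reached from the same two partners. The reaction energy in electronic energy between the separate, relaxed molecules of the two sides at ωB97M-V/def2-TZVP//B3LYP-D3(BJ)/def2-SVP in the gas phase on path 1, -74.4 kcal/mol, is lower than that on path 2, -73.1 kcal/mol.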